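`COC(=O)[N:5]=[N+:3]=[N-:8].CNC(=O)[CH:9]=[CH2:4]>>CNC(=O)[C@@H:9]1[N:8]=[N:3][N:5](C(=O)OC)[CH2:4]1`

`COC(=O)[N:5]=[N+:3]=[N-:8].C[CH:9]=[CH2:4]>>COC(=O)[N:5]1[N:3]=[N:8][C@H:9](C)[CH2:4]1`

The pair shown is made of two reactions of a single class: each time, from left to right as drawn, a 1,3-dipolar cycloaddition of an azide to an alkene.

The single change between the two reactions is the group on C9: a methylcarbamoyl group in the methylcarbamoyl member, a methyl group in the methyl member. On the left-hand side of each reaction stand two separate molecules: the same azide in both members, with its ester group on N5 and the chain N5, N3, N8, and an alkene whose double bond joins C9 to the methylene end C4. On the right-hand side stands one molecule, with a five-membered ring of C4, C9, N8, N3 and N5. The right-hand side has two bonds that the left-hand side lacks, and they are the same in both members: N5-C4 closes at one end of the azide chain, N8-C9 at the other. C4-C9 drops to a single bond, and N5-N3 drops to a single bond. The formal charges drawn on N3 and N8 are gone. The changed group sits directly on C9, one of the atoms whose bonds change, on both sides of the drawing: on the left on an alkene carbon, on the right on a ring carbon bonded to N8 and C4.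

Lower means more negative or less positive, and a lower member is named only where the two differ by more than 1.0 kcal/mol; only the level changes; the reaction energies stay electronic and in the gas phase; the structures of reactants and products were optimised once, at B3LYP-D3(BJ)/def2-SVP, and both levels use them; a reaction energy is, for both members, the difference between the separate, relaxed molecules of the two sides, left-hand side subtracted from right-hand side.

The methylcarbamoyl member's reaction energy at B3LYP-D3(BJ)/def2-SVP amounts to -31.6 kcal/mol, the methyl member's to -30.3 kcal/mol; the difference comes to 1.3 kcal/mol, and the lower value belongs to the methylcarbamoyl member.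

The methylcarbamoyl member has a reaction energy of -24.4 kcal/mol at B3LYP-D3(BJ)/def2-TZVP, the methyl member one of -24.0 kcal/mol: too close to call, the difference being 0.4 kcal/mol.

Subtracting the methylcarbamoyl member's reaction energy from the methyl member's gives the energy of a formal exchange: the methyl member's reaction forwards, the methylcarbamoyl member's backwards.

The shifts from B3LYP-D3(BJ)/def2-SVP to B3LYP-D3(BJ)/def2-TZVP are +7.2 kcal/mol (the methylcarbamoyl member) and +6.3 kcal/mol (the methyl member); the difference was +1.3 kcal/mol and becomes +0.4 kcal/mol: a change of 0.9 kcal/mol.

Within the class (837 counted pairs from 758 reactions), the median shift of a reaction energy is 6.8 kcal/mol in size, the median change of a difference 0.5 kcal/mol; eight in ten differences change by 1.0 kcal/mol or less; for the 574 pairs that can be ranked at B3LYP-D3(BJ)/def2-SVP, the ranking at B3LYP-D3(BJ)/def2-TZVP is the same in 490, reversed in 1 and too close to call in 83; this pair was itself counted for the class.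

For one more pair from the class, the difference at B3LYP-D3(BJ)/def2-TZVP can be put equal to the one at B3LYP-D3(BJ)/def2-SVP, a rule that is off by 1.0 kcal/mol or less eight times out of ten; of the 574 ranked pairs the ranking survives in 490; a difference changes by 0.5 kcal/mol in the median, a reaction energy on its own shifts by 6.8 kcal/mol: at least twice as much; the accuracy of either level is not what these counts test.

For this pair the rule is off by 0.9 kcal/mol, a miss within the 1.0 kcal/mol that covers eight pairs in ten; and a ranking is possible at B3LYP-D3(BJ)/def2-SVP (the methylcarbamoyl member lower) but not at B3LYP-D3(BJ)/def2-TZVP.

How often such an estimate holds was counted on some computed cases of the class; for further cases it may hold less often.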